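In the step `[H]/N=[C:9](/C[O-:4])[N+:8](C)(C)[CH3:2]>>[H]/N=[C:9](/C[O:4][CH3:2])[N:8](C)C`, which bonds change between which atoms, how far and which way is the barrier corrected, and what margin belongs to a further step of its class? N8 bears a positive formal charge and three methyl groups, one of them C2, and its fourth bond goes to C9; O4 bears a negative formal charge and stands on a methylene carbon that is also bonded to C9. In this step a carbon-oxygen bond forms and a carbon-nitrogen bond breaks; the steps of its class, steps that start from one molecule, taken from a public data set and computed anew, all share this pattern of bonds between the same elements. Membership goes by the changing bonds and by which of them share an atom, not by what else the molecule bears; the largest member has 10 non-hydrogen atoms. The reactant is a single molecule that holds both formal charges and has a net charge of zero. Besides N8 and the methylene carbon, C9 has a double bond to a nitrogen that bears one hydrogen. Along the chain from C2 to O4 lie N8, C9 and the methylene carbon. C2 is a methyl carbon with three hydrogens, and N8 is its only other neighbour in the reactant. In the same step, C2-N8 breaks and C2-O4 forms. The product `[H]/N=[C:9](/C[O:4][CH3:2])[N:8](C)C` is neutral: O4 now bears C2 as the methyl group of a new ether link, and N8, uncharged, bears two methyl groups and C9. In this class one molecule passes through the saddle point; its barriers here are measured from the minimum at the reactant end of the path, at B3LYP-D3(BJ)/def2-SVP, gas phase, on that level's own geometries and harmonic frequencies. The energy that vibrations keep at absolute zero, the zero-point energy, differs between starting point and saddle point: that difference is added to the electronic barrier. A correction of -1.1 kcal/mol leads from this step's barrier of 28.5 kcal/mol in electronic energy to 27.4 kcal/mol with zero-point energy. Over 137 counted steps of the class: a median correction of -2.1 kcal/mol, -2.7 kcal/mol to -0.9 kcal/mol for four in five; this step's correction lies inside that range. Taking 2.1 kcal/mol off the electronic barrier of each of these steps gave the one with zero-point energy to within 1.2 kcal/mol in at least four cases in five: the margin to keep. On this step the rule predicts 26.4 kcal/mol, the calculation finds 27.4 kcal/mol, 1.0 kcal/mol away, inside the margin.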